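The forecaster thought at once of a cyclic elimination with an extra burden attached. The starting material is `CC(C)(C)OOC=O`, a tert-butyl group joined through a peroxide link to a formyl group, and it goes to `C=C(C)C` and `OC1OO1`. With labels the step reads `C[C:3](C)([O:8]O[CH:7]=[O:4])[CH3:2]>>C[C:3](C)=[CH2:2].O1[O:8][CH:7]1[OH:4]`. Four bonds are made or cut. C3-O8 breaks and C2-H2 breaks. C7-O8 forms, closing a three-membered ring of one carbon and two oxygens, and O4-H2 forms. The reacting atoms make a ring of six atoms at the transition state.

The forecaster reasoned that C3 carries two methyl groups and should take up positive charge as its bond to oxygen stretches. It reasoned that this cleavage could therefore run on toward completion, and it expected a long separation between carbon and oxygen at the saddle point. The forecaster judged the formyl carbon a poor place for ring closure, and it thought that the small peroxide ring would be costly to build. The forecaster pictured a product side high in energy, so it expected the transition state to be late. In a late transition state the hydrogen should be mostly handed over, so the forecaster expected a fairly short distance between the hydrogen and the carbonyl oxygen. For the barrier the forecaster argued that the costs of oxygen transfer and ring building would be paid at the transition state, and it expected a value above the usual range of six-centred ester eliminations.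

Now to the geometry that the calculation gives. At the saddle point it finds 1.57 Å for C7-O8 and 1.44 Å for O4-H2 and 1.23 Å for C2-H2 and 2.22 Å for C3-O8 at the transition state. For reference, the starting structure has C3-O8 measuring 1.45 Å at the reactant end of the path and C2-H2 measuring 1.10 Å.

How far has each bond gone? A word on definitions: the charges are IAO charges and the bond orders are of Wiberg's kind, in the IAO basis, at B3LYP-D3(BJ)/def2-SVP. By the calculation, C3-O8 stands at 76% of its change in bond order at the transition state, and C7-O8 stands at 69% of its change in bond order. For the two bonds to hydrogen, C2-H2 stands at 41% of its change in bond order, and O4-H2 stands at 33% of its change in bond order. Over the whole set, the four forming and breaking bonds have made 55% of their change in bond order on average. On the course of the reaction, the path has a single stage, and along the path C2-H2 lags behind C3-O8. The hydrogen transfer itself is of one piece: along the path C2-H2 and O4-H2 change together.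

What does the climb cost? On conventions, the level is ωB97M-V/def2-TZVP//B3LYP-D3(BJ)/def2-SVP in the gas phase and the energies are given in electronic energy, unless something else is named; a barrier is counted from the minimum at the reactant end of the path. The calculation gives a 69.4 kcal/mol barrier in electronic energy above the minimum at the reactant end of the path at ωB97M-V/def2-TZVP//B3LYP-D3(BJ)/def2-SVP in the gas phase. For the step as a whole it gives a reaction energy of 30.9 kcal/mol in electronic energy between the minima at the two ends of the path at ωB97M-V/def2-TZVP//B3LYP-D3(BJ)/def2-SVP in the gas phase.

That leaves the verdicts, item by item. On the barrier: the blind forecast of 49.0 kcal/mol for the barrier in electronic energy above the minimum at the reactant end of the path at ωB97M-V/def2-TZVP//B3LYP-D3(BJ)/def2-SVP in the gas phase came out 20.4 kcal/mol too low. On the place of the saddle point: the blind forecast that the transition state would be late does not hold: the saddle point is central. On the carbon-oxygen separation: the blind forecast of 2.05 Å for C3-O8 at the transition state came out 0.17 Å too short. On the distance from hydrogen to the carbonyl oxygen: the forecast of 1.25 Å for O4-H2 came out 0.19 Å too short.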